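`C[BH-:4](C)[O+:9]=[CH:7]Cc1ccoc1`

Start with the left-hand structure and ask what sits on the reacting atoms. B4 carries two methyl groups and a hydrogen, H4, and it is bonded to O9. O9 is double-bonded to C7. C7 bears one hydrogen and a methylene group, and that methylene group leads on to a furan ring. B4 has the formal minus charge and O9 the formal plus charge. You can see the whole reaction as drawn here: `C[BH-:4](C)[O+:9]=[CH:7]Cc1ccoc1>>C[B:4](C)[O:9][CH2:7]Cc1ccoc1`.

The step drawn here, read from left to right, is a hydride shift from boron to carbon in the Lewis adduct of a borane and a carbonyl compound.

Which bonds must change? H4-C7 forms, B4-H4 breaks, and C7-O9 drops to a single bond.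

What would you expect from these structures alone? The forecaster pictured H4 crossing from B4 to C7 over the link through O9. The forecaster expected that crossing to cost something in geometry, but it judged the electronics very favourable. The forecaster reasoned that C7 would carry much of the positive charge and would take up H4 readily. The forecaster judged that the methyl groups should help a little, and it thought the furan-bearing group should barely matter. The forecaster reasoned from all this to a figure for the barrier.

The forecaster argued that a boron-hydrogen bond and the carbon-oxygen pi bond would be given up for a strong carbon-hydrogen bond and a very strong boron-oxygen single bond. It reasoned that some boron-oxygen bonding would already be present in the adduct, and it thought the release should be trimmed by that.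

So how high is the climb? Fix the convention now: barriers are counted from the reactant at its lowest located minimum; unless something else is named they are given in electronic energy, in the gas phase, at ωB97M-V/def2-TZVP//B3LYP-D3(BJ)/def2-SVP. The calculation arrives at a barrier in electronic energy above the reactant at its lowest located minimum at ωB97M-V/def2-TZVP//B3LYP-D3(BJ)/def2-SVP in the gas phase that comes to 10.6 kcal/mol. Concerning the height of the climb, the blind forecast of 10.0 kcal/mol for the barrier in electronic energy above the reactant at its lowest located minimum at ωB97M-V/def2-TZVP//B3LYP-D3(BJ)/def2-SVP in the gas phase lies 0.6 kcal/mol under the calculated value and counts as a hit.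

Does that figure survive a change in the kind of energy? Zero-point energy is the vibrational energy a molecule keeps even in its lowest state, which the bare electronic energy leaves out. With that term included, you are looking at a barrier in electronic energy with zero-point energy above the reactant at its lowest located minimum at ωB97M-V/def2-TZVP//B3LYP-D3(BJ)/def2-SVP in the gas phase that comes to 9.7 kcal/mol. What about enthalpy? Here you find a barrier in enthalpy above the reactant at its lowest located minimum at ωB97M-V/def2-TZVP//B3LYP-D3(BJ)/def2-SVP in the gas phase that comes to 9.4 kcal/mol. Free energy comes next, and the saddle point stands at a barrier in free energy (harmonic, 1 atm) above the reactant at its lowest located minimum at ωB97M-V/def2-TZVP//B3LYP-D3(BJ)/def2-SVP in the gas phase that comes to 10.1 kcal/mol. Treat the low modes after Grimme and you read a barrier in free energy (low modes after Grimme, 1 atm) above the reactant at its lowest located minimum at ωB97M-V/def2-TZVP//B3LYP-D3(BJ)/def2-SVP in the gas phase that comes to 9.9 kcal/mol. Now take the standard state. The harmonic treatment yields a barrier in free energy (harmonic, 1 M) above the reactant at its lowest located minimum at ωB97M-V/def2-TZVP//B3LYP-D3(BJ)/def2-SVP in the gas phase that comes to 10.1 kcal/mol. The Grimme treatment yields a barrier in free energy (low modes after Grimme, 1 M) above the reactant at its lowest located minimum at ωB97M-V/def2-TZVP//B3LYP-D3(BJ)/def2-SVP in the gas phase that comes to 9.9 kcal/mol.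

Where does the step lead?

The step has a -47.1 kcal/mol reaction energy in electronic energy between the minima at the two ends of the path at ωB97M-V/def2-TZVP//B3LYP-D3(BJ)/def2-SVP in the gas phase.

The same path shows a -46.4 kcal/mol reaction energy in electronic energy between the minima at the two ends of the path at B3LYP-D3(BJ)/def2-SVP in the gas phase.

The two sides have a -47.9 kcal/mol reaction energy in electronic energy between the separate, relaxed molecules of the two sides at ωB97M-V/def2-TZVP//B3LYP-D3(BJ)/def2-SVP in the gas phase.

The blind forecast of -40.0 kcal/mol for the reaction energy in electronic energy between the separate, relaxed molecules of the two sides at ωB97M-V/def2-TZVP//B3LYP-D3(BJ)/def2-SVP in the gas phase lies 7.9 kcal/mol over the calculated value.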